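`O=[c:3]1[o:4][n:2][c:1]([CH:9]2CCC2)[o:6]1>>O=[C:3]=[O:4].C1C[CH:9]([N:2]=[C:1]=[O:6])C1`

`O=[c:3]1[o:4][n:2][c:1]([CH:9]2CC2)[o:6]1>>O=[C:3]=[O:4].C1C[CH:9]1[N:2]=[C:1]=[O:6]`

The two reactions drawn here belong to one class: read from left to right, each is a loss of carbon dioxide from a dioxazolone to an isocyanate (the Lossen type).

The single change between the two structures is the carbon ring on C1: the cyclobutyl member carries a four-membered ring there, the cyclopropyl member a three-membered ring. The rest of the two reactants is identical. Each has a five-membered ring running C3, O4, N2, C1, O6 and back to C3, and C3 also bears a doubly bonded oxygen outside the ring. C9 is the carbon of the group that is bonded to C1, and it bears one hydrogen.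

The bond changes are the same in both members. Three bonds break: C9-C1, N2-O4 and C3-O6. One bond forms: C9-N2. C1-O6 rises to a double bond, and O4-C3 rises to a double bond.

The changed group stands directly on C1, an atom that gives up a bond, and its own atom C9 takes up the new bond to N2. The remaining carbons of the group sit at least one atom further off, and their bonds stay as drawn.

Each reaction gives two molecules. One is carbon dioxide, built from C3, O4 and the oxygen outside the ring. The other is an isocyanate, with the chain C9, N2, C1, O6 and the carbon ring intact on N2.

The kind of energy and the level stay the same throughout: electronic energy, at B3LYP-D3(BJ)/def2-SVP; two barriers that lie 1.0 kcal/mol or less apart count as too close to call; the energies in both media rest on the geometries optimised in the gas phase; both members' barriers are counted from the reactant at its lowest located minimum.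

In the gas phase the calculation gives 37.2 kcal/mol for the cyclobutyl member and 42.0 kcal/mol for the cyclopropyl member; the cyclobutyl member's is the lower by 4.8 kcal/mol.

In a conductor-like polarizable continuum model of acetonitrile the barrier is 38.0 kcal/mol for the cyclobutyl member and 42.2 kcal/mol for the cyclopropyl member, a gap of 4.2 kcal/mol with the cyclobutyl member as the lower.

The cyclobutyl member's barrier moves by +0.8 kcal/mol from the gas phase to the conductor-like model of acetonitrile, the cyclopropyl member's by +0.2 kcal/mol; the gap, the cyclopropyl member's barrier less the cyclobutyl member's, goes from +4.8 kcal/mol to +4.2 kcal/mol: a move of 0.6 kcal/mol.

Over 269 counted pairs, made of 190 reactions of this class, barriers move by 0.7 kcal/mol in the median, gaps by 0.4 kcal/mol, each taken without its sign; in eight of ten pairs the gap moves by 0.9 kcal/mol at most; where the gap is called in the gas phase, in 63 pairs, the order holds in the conductor-like model of acetonitrile in 51, turns in none and is too close to call in 12; this pair is one of those counted.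

Where a further pair of the class comes in, carry the gap over from the gas phase to the conductor-like model of acetonitrile unchanged and allow 0.9 kcal/mol, which covers eight cases of ten; against a gap's 0.4 kcal/mol, a barrier's own median move is 0.7 kcal/mol: more, but not twice as much; what is counted is what the change of medium does to a pair's gap, not the error of the continuum model.

This pair's own move of the gap, 0.6 kcal/mol, lies within the 0.9 kcal/mol that covers eight cases of ten; and the order stands: the lower barrier is the cyclobutyl member's in the gas phase and in the conductor-like model of acetonitrile.

How often such an estimate holds was counted on some computed cases of the class; for further cases it may hold less often.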